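I start with the drawing. `C[C:8]1=[CH:9][C:7](=O)[C@@:3]1(C)Cl` is a four-membered ring ketone with one double bond in the ring. C7 is the carbonyl carbon. C8 and C9 are the alkene carbons, and C8 carries a methyl group. C3 is the saturated ring carbon, and it carries a methyl group and a chlorine atom. In `C[C:8]1=[CH:9][C:7](=O)[C@@:3]1(C)c1ccncc1` a 4-pyridyl ring stands on C3 in place of the chlorine. That is the one change.

Now the reaction, written for the chloro member: `C[C:8]1=[CH:9][C:7](=O)[C@@:3]1(C)Cl>>C/[C:8]([CH:9]=[C:7]=O)=[C:3](\C)Cl`. C7-C3 breaks, and the ring opens. C8-C3 rises to a double bond. C7-C9 rises to a double bond as well, and C9-C8 drops to a single bond. C3 loses a bond, so the changed group sits directly on a reacting atom.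

The forecaster reasoned that an aryl ring could overlap with the orbital developing at C3 as that carbon flattens. It thought the reactant would gain nothing from the ring on a saturated carbon. The forecaster reasoned that the ring nitrogen would dampen the donation, but it thought the conjugation would remain. Chlorine should offer only weak lone-pair donation, and it should destabilize positive character on C3. The forecaster expected the 4-pyridyl member to have the lower barrier, and it guessed a size for the gap.

Barriers are counted from the minimum at the reactant end of the path; unless something else is named they are given in electronic energy, in the gas phase, at ωB97M-V/def2-TZVP//B3LYP-D3(BJ)/def2-SVP. On the order of the two members, the blind forecast that the 4-pyridyl member would have the lower barrier holds: the barrier in electronic energy above the minimum at the reactant end of the path at ωB97M-V/def2-TZVP//B3LYP-D3(BJ)/def2-SVP in the gas phase for the 4-pyridyl member, 28.7 kcal/mol, is lower than that for the chloro member, 37.1 kcal/mol. The blind forecast of 3.0 kcal/mol for the gap by which the 4-pyridyl member would lie below the other, both barriers taken in electronic energy above the minimum at the reactant end of the path at ωB97M-V/def2-TZVP//B3LYP-D3(BJ)/def2-SVP in the gas phase, came out 5.4 kcal/mol too small. Going from the chloro member to the 4-pyridyl member, the barrier in electronic energy above the minimum at the reactant end of the path at ωB97M-V/def2-TZVP//B3LYP-D3(BJ)/def2-SVP in the gas phase of the 4-pyridyl member lies 8.4 kcal/mol below that of the chloro member.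

I turn to the two saddle points, and to C7 and C3, the two ends of C7-C3. Charges are IAO charges and bond orders are Wiberg bond orders in the IAO basis, at B3LYP-D3(BJ)/def2-SVP. On those atoms, the two members are about the same in the charge on C7 and the charge on C3, all at the transition state.

Where on the path does each saddle point sit? The transition state is late in both members.

Where does the step end? The reaction energy in electronic energy between the minima at the two ends of the path at ωB97M-V/def2-TZVP//B3LYP-D3(BJ)/def2-SVP in the gas phase for the chloro member, 2.3 kcal/mol, and that for the 4-pyridyl member, 2.4 kcal/mol, are about the same.

One last check, member by member. The chloro member has a barrier for the chloro member of 34.3 kcal/mol in electronic energy above the minimum at the reactant end of the path at B3LYP-D3(BJ)/def2-SVP in the gas phase. The 4-pyridyl member has a barrier for the 4-pyridyl member of 24.6 kcal/mol in electronic energy above the minimum at the reactant end of the path at B3LYP-D3(BJ)/def2-SVP in the gas phase.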